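`O=[C:9]1[CH2:1][CH:3]=[C:5](C2CC2)[C@H:4](c2ccccc2)[O:8]1>>O=[C:9]=[O:8].c1ccc(/[CH:4]=[C:5](\C2CC2)[CH:3]=[CH2:1])cc1`

`O=[C:9]1[CH2:1][CH:3]=[C:5](Cl)[C@H:4](c2ccccc2)[O:8]1>>O=[C:9]=[O:8].Cl/[C:5]([CH:3]=[CH2:1])=[CH:4]\c1ccccc1`

The pair shown is made of two reactions of a single class: from left to right as drawn, a retro-hetero-Diels-Alder loss of carbon dioxide from a 3,6-dihydro-2-pyranone to a diene each time.

One group is swapped between the two drawings: the cyclopropyl member has a cyclopropyl group on C5, and the chloro member has a chlorine atom there. The left-hand side of each reaction is a single molecule, a six-membered ring with an ester link inside it. Ring atoms by label: C9, the carbonyl carbon; then C1, a methylene carbon; then C3 and C5, joined by the ring double bond; then C4, which bears the phenyl group; then O8, which closes the ring onto C9. The right-hand side of each reaction is two molecules: carbon dioxide, holding C9, O8 and the carbonyl oxygen, and an open chain running C1, C3, C5, C4, with the phenyl group on its C4 end. For both members, two bonds break: C1-C9 and C4-O8. The rest is bond order. C1-C3 rises to a double bond, C5-C4 rises to a double bond, and O8-C9 rises to a double bond. C3-C5 drops to a single bond. On the left-hand side the swapped group sits on C5, an atom of both C3-C5 and C5-C4, and next to C4, the carbon that loses O8. C1-C9 is further off, past C3. On the right-hand side the group is on C5 again, an inner carbon of the chain, with the single bond C3-C5 on one side and the double bond C5-C4 on the other.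

The four numbers rest on the structures optimised at B3LYP-D3(BJ)/def2-SVP; the four reaction energies are electronic energies, computed for the gas phase; either member's reaction energy is a difference between the separate, relaxed molecules of the two sides: right-hand side less left-hand side; lower means more negative or less positive, and a lower member is named only where the two differ by more than 1.0 kcal/mol.

At B3LYP-D3(BJ)/def2-SVP the cyclopropyl member shows a reaction energy of 1.4 kcal/mol, the chloro member one of -2.1 kcal/mol: the chloro member is lower in reaction energy by 3.5 kcal/mol.

At ωB97M-V/def2-TZVP the reaction energy of the cyclopropyl member is 2.4 kcal/mol and that of the chloro member 0.6 kcal/mol, so that the chloro member lies 1.8 kcal/mol lower.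

The difference, the chloro member's reaction energy less the cyclopropyl member's, is what a formal exchange would cost or give: the chloro member's reaction forwards together with the cyclopropyl member's backwards.

On going from B3LYP-D3(BJ)/def2-SVP to ωB97M-V/def2-TZVP the reaction energy of the cyclopropyl member shifts by +1.0 kcal/mol, the one of the chloro member by +2.7 kcal/mol; the difference was -3.5 kcal/mol and becomes -1.8 kcal/mol: a change of 1.7 kcal/mol.

In this class, where 387 pairs of 306 reactions are counted, a reaction energy shifts by 1.3 kcal/mol in the median, a difference by 0.4 kcal/mol (sizes only); eight in ten differences change by 1.2 kcal/mol at most; ranking is possible at B3LYP-D3(BJ)/def2-SVP for 285 pairs: at ωB97M-V/def2-TZVP the ranking comes out the same in 254, opposite in none, too close to call in 31; this pair is part of that count.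

For one more pair from the class, carry the difference at B3LYP-D3(BJ)/def2-SVP over unchanged; eight times out of ten the difference at ωB97M-V/def2-TZVP lies within 1.2 kcal/mol of that; the lower member stays the lower in 254 of 285 pairs that can be ranked; for a single reaction energy the median shift is 1.3 kcal/mol, two times the difference's 0.4 kcal/mol or more; the counts compare one setting with the other and give no verdict on either level.

For this pair the rule is off by 1.7 kcal/mol, a miss outside the 1.2 kcal/mol that covers eight pairs in ten; and the chloro member keeps the lower reaction energy from B3LYP-D3(BJ)/def2-SVP to ωB97M-V/def2-TZVP.

How often such an estimate holds was counted on some computed cases of the class; for further cases it may hold less often.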